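What could a forecaster see here, and what could it not? It had the structures, the bonds that change and the level of the calculation, and it had no computed number at all. The step as drawn is `Fc1ccc([C:7]#[N+:6][CH2-:4])cc1.COC[C:8]#[CH:1]>>COC[C:8]1=[CH:1][C:7](c2ccc(F)cc2)=[N:6][CH2:4]1`. As drawn, from left to right, this step is a 1,3-dipolar cycloaddition of a nitrile ylide to an alkyne. Partner A is `[CH2-:4][N+:6]#[C:7]c1ccc(F)cc1`, which bears C4, N6 and C7, and partner B is `[CH:1]#[C:8]COC`, which bears C1 and C8. A reader can take a good deal straight from the drawing. C4 is the methylene end of partner A, joined to N6, and N6 is joined to C7, which carries the para-fluorophenyl ring. In partner B, C8 carries the methoxymethyl group and C1 carries the terminal hydrogen. C7-C1 forms and C4-C8 forms in this step. The product as drawn holds a five-membered ring. What the drawing cannot tell is how far apart those carbons stand at the saddle point, how much bonding exists there, and how high the saddle point lies.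

The forecaster reasoned from the character of partner A. It reasoned that partner A would be highly reactive and would have a high-lying filled orbital. It expected that orbital to give electrons into the empty orbital of partner B. The forecaster concluded that C4 would be the end reaching toward C8, and that the C4-C8 contact would be the short one at the transition state. It expected C7-C1 to stay the long one. The barrier should be low with so reactive a partner A. Both new bonds should still be well beyond their final lengths at the transition state, which would place the saddle point early.

Distances are the first thing to check. The optimised transition state has C7-C1 at 2.43 Å at the transition state. The forecast of 2.55 Å for C7-C1 proved 0.12 Å too long, which counts as a hit. The other contact needs its own check. There the structure has C4-C8 at 2.55 Å. The forecast of 2.25 Å for C4-C8 proved 0.30 Å too short. The guess that C4-C8 would be the short contact and C7-C1 the long one did not hold. For scale, the closed ring carries C7-C1 at 1.48 Å at the product end of the path and C4-C8 at 1.51 Å.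

Is a length enough? A distance says little about how much bonding stands across it. The charges are IAO charges and the bond orders are of Wiberg's kind, in the IAO basis, at B3LYP-D3(BJ)/def2-SVP. Across those gaps the saddle point has C7-C1 with a bond order of 0.21 at the transition state and C4-C8 with a bond order of 0.18. What of the multiple bonds already present in the partners? The same structure has C1-C8 with a bond order of 2.64 and C4-N6 with a bond order of 1.48. How far have the new bonds come? The two forming bonds have made 18% of their change in bond order on average. The blind forecast that the transition state would be early holds: the saddle point is early.

Energies need their terms fixed before anything is weighed. Unless something else is named, barriers are counted from the complex of the two partners and given in electronic energy, in the gas phase, at ωB97M-V/def2-TZVP//B3LYP-D3(BJ)/def2-SVP. What does it cost to bring each partner into the shape it has at the saddle point? Partner A needs 8.9 kcal/mol of electronic energy to distort partner A into its transition-state shape at B3LYP-D3(BJ)/def2-SVP in the gas phase. Partner B needs 5.8 kcal/mol of electronic energy to distort partner B into its transition-state shape at B3LYP-D3(BJ)/def2-SVP in the gas phase. And what do the distorted partners offer each other in return? The calculation assigns them an electronic interaction energy of -10.5 kcal/mol between the two distorted partners at the transition state at B3LYP-D3(BJ)/def2-SVP in the gas phase. The whole step, from one end to the other, carries a reaction energy that comes to -93.7 kcal/mol in electronic energy between the minima at the two ends of the path at ωB97M-V/def2-TZVP//B3LYP-D3(BJ)/def2-SVP in the gas phase. Does a surrounding medium shift the height of the saddle point? At B3LYP-D3(BJ)/def2-SVP, in electronic energy, the SMD (solvation model based on density) continuum model of acetonitrile in place of the gas phase moves the barrier, counted from the separated molecules, by 1.0 kcal/mol: the two values count as about the same. How high, then, does the saddle point stand? Level after level on the same structures (the saddle point and the minima on both sides, from B3LYP-D3(BJ)/def2-SVP), the barrier in electronic energy above the complex of the two partners in the gas phase reads 8.8 kcal/mol at B3LYP-D3(BJ)/def2-SVP, 9.5 kcal/mol at B3LYP-D3(BJ)/def2-TZVP, 8.0 kcal/mol at PBE0-D3(BJ)/def2-SVP, 8.4 kcal/mol at PBE0-D3(BJ)/def2-TZVP and 10.7 kcal/mol at ωB97M-V/def2-TZVP. The blind forecast of 7.5 kcal/mol for the barrier in electronic energy above the complex of the two partners at ωB97M-V/def2-TZVP//B3LYP-D3(BJ)/def2-SVP in the gas phase proved 3.2 kcal/mol too low.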